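Which bonds change in the elimination `CC(=O)O[CH2:8][CH2:9][S@:4](C)=[O:3]>>CC(=O)O[CH:8]=[CH2:9].C[S:4][OH:3]`, and how high is its barrier?

The structures give the start of the answer. C8 carries the oxygen of the acetate group, the named hydrogen H8 and a second hydrogen. C9 is a methylene carbon that joins C8 to S4. S4 is the sulfur of a sulfinyl group: it carries a methyl group and O3, and it is drawn as a stereocentre. Along the chain of reacting atoms the order is H8, C8, C9, S4, O3, so H8 and O3 stand at the two ends of that chain.

Now the product side. In `[CH2:9]=[CH:8]OC(C)=O`, vinyl acetate, the acetate oxygen still stands on C8, and C8 and C9 are joined by a double bond. In `C[S:4][OH:3]`, a sulfenic acid, S4 still carries the methyl group and O3, and the former H8 now sits on O3. Setting the two sides against each other, H8-C8 breaks and H8-O3 forms. C9-S4 breaks as well, S4-O3 drops to a single bond, and C8-C9 rises to a double bond. Each of the two carbons thus gives up one partner: C8 its hydrogen H8, C9 its sulfur S4. The acetate group and the methyl group keep all their bonds.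

One molecule goes in and two come out. The equation holds no other reagent, and no atom in it bears a formal charge. So the oxygen that takes up the hydrogen belongs to the very group that parts from the carbon chain. The height of the barrier is a question for the saddle point of this step.

No structure was relaxed in a solvent: each number there rests on single points at the gas-phase geometries and is set against the gas phase; energies are electronic, at B3LYP-D3(BJ)/def2-SVP, the barrier counted from the minimum at the reactant end of the path; 0.5 kcal/mol or less counts as about the same. For this elimination the calculation finds a barrier of 25.9 kcal/mol in the gas phase. The conductor-like model raises the barrier by 2.6 kcal/mol in acetonitrile and raises it by 1.5 kcal/mol in toluene. SMD raises the barrier by 2.1 kcal/mol in acetonitrile and raises it by 1.0 kcal/mol in toluene. For each solvent the two continuum models, the conductor-like one and SMD, give barriers within 0.5 kcal/mol of each other. By charge is meant the IAO charge. The named atoms as drawn are C8, C9, S4, O3 and H8: at them H8-O3 forms, H8-C8 and C9-S4 break, S4-O3 drops to a single bond, and C8-C9 rises to a double bond. Signs aside, the named atoms bear 0.58 e less charge at the transition state than at the reactant end of the path. In every 100 steps computed alike whose named atoms bear over 0.10 e less charge, signs aside, at the transition state, acetonitrile in the conductor-like model lowers the barrier in 31, raises it in 33 and leaves it about the same in 36: this step belongs to the 33 with the higher barrier; in SMD acetonitrile raises this step's barrier. B3LYP-D3(BJ)/def2-SVP puts this step's gas-phase barrier too low: on the same geometries ωB97M-V/def2-TZVP gives 39.1 kcal/mol.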